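`F[C:4]([CH:7]=[CH2:3])=[CH2:2].COC(=O)C[CH:5]=[O:9]`

Fluorine sits on C4, which links the methylene end C2 to C7, and C7 is double-bonded to the other methylene end, C3. The other molecule has an aldehyde group, C5 double-bonded to O9, and one methylene group joins C5 to the ester group. The step as drawn is `F[C:4]([CH:7]=[CH2:3])=[CH2:2].COC(=O)C[CH:5]=[O:9]>>COC(=O)C[C@@H:5]1[CH2:2][C:4](F)=[CH:7][CH2:3][O:9]1`.

The step drawn here, read from left to right, is a hetero-Diels-Alder reaction of a diene with a heterodienophile. Two new bonds form, C2-C5 and C3-O9, and they close a ring of six atoms in the product. C4-C7 rises to a double bond. C2-C4, C7-C3 and C5-O9 each drop to a single bond.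

How hard should this be? The forecaster reasoned that the aldehyde would be a weak partner because its carbon-oxygen pi bond is strong. It reasoned that the two molecules would not be strongly polarized toward each other. The barrier should therefore stand clearly above that of an activated alkene. It should come down somewhat through the inductive pull of the ester group and an asynchronous approach. Trading a carbon-oxygen pi bond and a carbon-carbon pi bond for two sigma bonds should release energy. The forecaster expected less release than in the all-carbon case because the carbonyl pi bond should be strong.

How high is the climb? Here the level is ωB97M-V/def2-TZVP//B3LYP-D3(BJ)/def2-SVP in the gas phase, energies are told in electronic energy and a barrier is measured from the separated molecules, save where something else is named. The calculation gives a 21.5 kcal/mol barrier in electronic energy above the separated molecules at ωB97M-V/def2-TZVP//B3LYP-D3(BJ)/def2-SVP in the gas phase. The blind forecast of 26.0 kcal/mol for the barrier in electronic energy above the separated molecules at ωB97M-V/def2-TZVP//B3LYP-D3(BJ)/def2-SVP in the gas phase proved 4.5 kcal/mol too high.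

Where does the count begin? The other starting point is the minimum at the reactant end of the path, where the two partners sit as a complex. That choice brings a 25.8 kcal/mol barrier in electronic energy above the complex of the two partners at ωB97M-V/def2-TZVP//B3LYP-D3(BJ)/def2-SVP in the gas phase. The distance between the two zeros can also be read at the level of the geometries. Counted from the complex of the two partners the barrier in electronic energy at B3LYP-D3(BJ)/def2-SVP in the gas phase is 6.8 kcal/mol higher than counted from the separated molecules. The depth of the complex is no sharp number here: in a double-zeta basis close partners borrow each other's basis functions, and that lowers both the complex and the transition state by a few kcal/mol against the separated molecules.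

What does the level alone do to the number? Level after level on the same structures (the saddle point and the minima on both sides, from B3LYP-D3(BJ)/def2-SVP), the barrier in electronic energy above the separated molecules in the gas phase reads 16.0 kcal/mol at B3LYP-D3(BJ)/def2-SVP, 23.8 kcal/mol at B3LYP/6-31G(d), 21.6 kcal/mol at M06-2X/def2-TZVP, 21.6 kcal/mol at ωB97X-D/6-311+G(d,p) and 21.5 kcal/mol at ωB97M-V/def2-TZVP. Set against the geometry's own level, the first comparison runs like this: going from B3LYP-D3(BJ)/def2-SVP to B3LYP/6-31G(d)//B3LYP-D3(BJ)/def2-SVP, in electronic energy in the gas phase, raises the barrier, counted from the separated molecules, by 7.8 kcal/mol. Beyond that, going from B3LYP-D3(BJ)/def2-SVP to M06-2X/def2-TZVP//B3LYP-D3(BJ)/def2-SVP, in electronic energy in the gas phase, raises the barrier, counted from the separated molecules, by 5.6 kcal/mol, and going from B3LYP-D3(BJ)/def2-SVP to ωB97X-D/6-311+G(d,p)//B3LYP-D3(BJ)/def2-SVP, in electronic energy in the gas phase, raises the barrier, counted from the separated molecules, by 5.6 kcal/mol.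

Solvent comes last. At B3LYP-D3(BJ)/def2-SVP, in electronic energy, a conductor-like polarizable continuum model of acetonitrile in place of the gas phase raises the barrier, counted from the separated molecules, by 1.7 kcal/mol. Beside it, at B3LYP-D3(BJ)/def2-SVP, in electronic energy, the SMD (solvation model based on density) continuum model of acetonitrile in place of the gas phase raises the barrier, counted from the separated molecules, by 1.2 kcal/mol. For the other medium, at B3LYP-D3(BJ)/def2-SVP, in electronic energy, a conductor-like polarizable continuum model of toluene in place of the gas phase moves the barrier, counted from the separated molecules, by 0.9 kcal/mol: the two values count as about the same, and at B3LYP-D3(BJ)/def2-SVP, in electronic energy, the SMD (solvation model based on density) continuum model of toluene in place of the gas phase moves the barrier, counted from the separated molecules, by 0.7 kcal/mol: the two values count as about the same.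

Where does the step lead? The path ends with a reaction energy of -23.7 kcal/mol in electronic energy between the minima at the two ends of the path at ωB97M-V/def2-TZVP//B3LYP-D3(BJ)/def2-SVP in the gas phase. It also shows a reaction energy of -20.8 kcal/mol in electronic energy between the minima at the two ends of the path at B3LYP-D3(BJ)/def2-SVP in the gas phase. The two sides have a reaction energy of -29.6 kcal/mol in electronic energy between the separate, relaxed molecules of the two sides at ωB97M-V/def2-TZVP//B3LYP-D3(BJ)/def2-SVP in the gas phase. The blind forecast of -19.0 kcal/mol for the reaction energy in electronic energy between the separate, relaxed molecules of the two sides at ωB97M-V/def2-TZVP//B3LYP-D3(BJ)/def2-SVP in the gas phase proved 10.6 kcal/mol too high.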